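`C[O:9][C@H:2](C)/[C:7](C)=[C:6](\C)N`

The methoxy oxygen O9 sits on C2, which also carries a methyl group and one hydrogen. C2 is joined to C7, which bears a methyl group of its own. C7 is joined by the drawn double bond to C6, which carries a methyl group and the amino group. The reaction as drawn is `C[O:9][C@H:2](C)/[C:7](C)=[C:6](\C)N>>C[O:9][C@:6](C)(N)/[C:7](C)=[CH:2]\C`. O9 leaves C2 for C6, so C6-O9 forms and C2-O9 breaks; C7-C6 drops to a single bond and C2-C7 rises to a double bond. In the product C6 carries both O9 and the nitrogen. The reacting atoms C2, C7, C6 and O9 form a ring of four atoms at the transition state.

From these structures the forecaster reasoned that the oxygen could not migrate in a smooth, symmetric way. It expected a strongly polarized, ion-pair-like arrangement on the way across. The forecaster argued that the amino group on C6 would spread the positive charge of the allylic fragment onto nitrogen. It reasoned that this help would arrive only once C2-O9 had loosened, so C2-O9 should change before C6-O9. The oxygen should stand roughly midway at the transition state and should be partly bonded to C2 and C6. A transition state in the central region of the path would then be expected. The forecaster expected a single stage with one transition state. It expected the amino group to lower the barrier of such a shift as well.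

In what comes next, energies are given in electronic energy at B3LYP-D3(BJ)/def2-SVP in the gas phase, unless something else is named, and a barrier is counted from the minimum at the reactant end of the path. The bond orders are of Wiberg's kind, in the IAO basis.

Where does the transition state lie? The transition state lies at 40% of the stretch of the path in which the bonds change. The bonds to watch there are C2-O9 and C6-O9: 40% into the stretch of the path in which the bonds change, the electronic energy at B3LYP-D3(BJ)/def2-SVP in the gas phase stands at 51.7 kcal/mol above the minimum at the reactant end of the path; C6-O9 is 2.52 Å long (bond order 0.19), C2-O9 is 2.39 Å long (0.24). At the transition state, C6-O9 is less advanced than C2-O9. The placing of this saddle point: the blind forecast that the transition state would be central holds: judged by how far the bond changes have come at the transition state, 48% on average (under 40% early, over 60% late), the transition state is central; the per cent of the stretch says where it lies on the way, which is another measure.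

How high does the transition state stand? The calculation gives a 56.4 kcal/mol barrier in electronic energy above the minimum at the reactant end of the path at ωB97M-V/def2-TZVP//B3LYP-D3(BJ)/def2-SVP in the gas phase. Beside it stands a 51.7 kcal/mol barrier in electronic energy above the minimum at the reactant end of the path at B3LYP-D3(BJ)/def2-SVP in the gas phase. The blind forecast of 30.0 kcal/mol for the barrier in electronic energy above the minimum at the reactant end of the path at B3LYP-D3(BJ)/def2-SVP in the gas phase lies 21.7 kcal/mol under the calculated value.

Do C2-O9 and C6-O9 change together or one after the other? C2-O9 reaches half of its change at 21% of the stretch of the path in which the bonds change, and C6-O9 reaches half of its change at 76% of that stretch. The blind forecast that C2-O9 would change before C6-O9 along the path holds: along the path C2-O9 changes before C6-O9. The forecast that the path would run in one stage holds: along the path the bonds change in one stage.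

Then O9 and its two carbons, C6 and C2, come into view once more: 100% into the stretch of the path in which the bonds change, the electronic energy at B3LYP-D3(BJ)/def2-SVP in the gas phase stands at 19.3 kcal/mol above the minimum at the reactant end of the path; C6-O9 is 1.53 Å long (bond order 0.82), C2-O9 is 2.78 Å long (0.02). At 100% of that stretch the path is not yet at its end: the energy there lies 18.3 kcal/mol above the minimum at the product end of the path. The step has a reaction energy of 1.0 kcal/mol in electronic energy between the minima at the two ends of the path at B3LYP-D3(BJ)/def2-SVP in the gas phase.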